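Student: How high is the barrier of this step, and from where should I count it?

Tutor: Start with the drawing: `C[C:6](=[O:1])[CH:8]=[C:3]=[O:9].CCC[CH:10]=[O:5]>>CCC[C@H:10]1[O:1][C:6](C)=[CH:8][C:3](=[O:9])[O:5]1`. C3 is the central ketene carbon, carrying O9 and joined to C8. C8 sits next to C6, which bears a methyl group and O1. On the other molecule, C10 carries a propyl chain and O5. Two bonds form, O1-C10 and C3-O5. The product is drawn with a six-membered ring. As drawn, from left to right, this step is a [4+2] cycloaddition of an alpha-oxoketene with a carbonyl compound to a 1,3-dioxin-4-one.

What would one expect from the structures alone? The forecaster reasoned that the central ketene carbon C3 would want a nucleophile. It reasoned that O5 would attack C3. The forecaster thought the propyl chain on C10 would neither hinder the approach nor stabilize the carbonyl. It concluded that the polar attack on an activated ketene should keep the barrier below that of an all-carbon cycloaddition. The forecaster reasoned that the cumulated ketene would become a stable ester carbonyl inside the ring. It concluded that the step should run downhill.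

One convention comes first: unless something else is named, an energy here is an electronic energy at ωB97M-V/def2-TZVP on geometries from B3LYP-D3(BJ)/def2-SVP in the gas phase, and a barrier is counted from the separated molecules. On that footing the calculation finds a 3.0 kcal/mol barrier in electronic energy above the separated molecules at ωB97M-V/def2-TZVP//B3LYP-D3(BJ)/def2-SVP in the gas phase. The blind forecast of 14.0 kcal/mol for the barrier in electronic energy above the separated molecules at ωB97M-V/def2-TZVP//B3LYP-D3(BJ)/def2-SVP in the gas phase came out 11.0 kcal/mol too high.

That is one barrier of several for the same saddle point. Next in line stands a 4.7 kcal/mol barrier in electronic energy with zero-point energy above the separated molecules at ωB97M-V/def2-TZVP//B3LYP-D3(BJ)/def2-SVP in the gas phase. The enthalpy gives a 4.2 kcal/mol barrier in enthalpy above the separated molecules at ωB97M-V/def2-TZVP//B3LYP-D3(BJ)/def2-SVP in the gas phase.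

The barrier that enters a rate constant is the reversible work of bringing the starting state to the saddle point at fixed temperature and pressure. Its first value here is a 16.3 kcal/mol barrier in free energy (harmonic, 1 atm) above the separated molecules at ωB97M-V/def2-TZVP//B3LYP-D3(BJ)/def2-SVP in the gas phase. Treating the low modes after Grimme brings a 17.6 kcal/mol barrier in free energy (low modes after Grimme, 1 atm) above the separated molecules at ωB97M-V/def2-TZVP//B3LYP-D3(BJ)/def2-SVP in the gas phase. The change of standard state comes next, with a 15.7 kcal/mol barrier in free energy (low modes after Grimme, 1 M) above the separated molecules at ωB97M-V/def2-TZVP//B3LYP-D3(BJ)/def2-SVP in the gas phase. Its harmonic counterpart is a 14.4 kcal/mol barrier in free energy (harmonic, 1 M) above the separated molecules at ωB97M-V/def2-TZVP//B3LYP-D3(BJ)/def2-SVP in the gas phase.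

So far every count has started from the separated molecules. The two partners also form a complex, and the calculation counts from it as well, with a 7.8 kcal/mol barrier in electronic energy above the complex of the two partners at ωB97M-V/def2-TZVP//B3LYP-D3(BJ)/def2-SVP in the gas phase. In free energy, that same zero gives a 9.8 kcal/mol barrier in free energy (low modes after Grimme, 1 M) above the complex of the two partners at ωB97M-V/def2-TZVP//B3LYP-D3(BJ)/def2-SVP in the gas phase.

How far apart do the two zeros lie at the level of the geometries? Counted from the complex of the two partners the barrier in electronic energy at B3LYP-D3(BJ)/def2-SVP in the gas phase is 6.5 kcal/mol higher than counted from the separated molecules. One caution: in a basis of this size each partner borrows the other's basis functions once the two are close, which lowers the complex and the transition state by a few kcal/mol against the separated molecules (basis-set superposition).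

Where does the step lead? The two sides differ by a reaction energy of -31.9 kcal/mol in electronic energy between the separate, relaxed molecules of the two sides at ωB97M-V/def2-TZVP//B3LYP-D3(BJ)/def2-SVP in the gas phase. The blind forecast of -30.0 kcal/mol for the reaction energy in electronic energy between the separate, relaxed molecules of the two sides at ωB97M-V/def2-TZVP//B3LYP-D3(BJ)/def2-SVP in the gas phase came out 1.9 kcal/mol too high, which counts as a hit. The path itself ends with a reaction energy of -27.1 kcal/mol in electronic energy between the minima at the two ends of the path at ωB97M-V/def2-TZVP//B3LYP-D3(BJ)/def2-SVP in the gas phase. Beside it stands a reaction energy of -27.1 kcal/mol in electronic energy between the minima at the two ends of the path at B3LYP-D3(BJ)/def2-SVP in the gas phase.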